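How high a barrier does the trifluoromethyl radical face when it adds to this substrate, and how long is the new bond at the saddle point?

Let us begin with what the forecaster could see, and what not: it had the drawn structures and the list of bonds that change, and it had no number from the calculation. The reaction as drawn is `N#C/C=C1\c2[c:6](N(C1=O)Cc1ccccc1)[cH:2][cH:3]c(OC)c2.F[C:4](F)F>>N#C/C=C1/C(=O)N(Cc2ccccc2)[C:6]2C1=CC(OC)=[CH:3][C@@H:2]2[C:4](F)(F)F`. As drawn, the step is an addition of a small carbon radical to a carbon of a six-membered aromatic ring. In the reactant, C2 is a ring carbon bearing a hydrogen and bonded to C3 and C6, and C6 carries the nitrogen of the lactam. One new bond is drawn, C2-C4. In the product, C2 carries the trifluoromethyl group and keeps its hydrogen, and C3-C2 and C2-C6 are drawn as single bonds.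

The forecaster pictured a strongly electrophilic, very reactive radical. It expected the strong new carbon-carbon bond to repay the partial loss of aromatic character. The forecaster judged that the spin developing on C6 would gain direct stabilisation from the nitrogen lone pair. The methoxy group was thought to raise the electron density of the ring overall. The cyano-substituted alkene and the carbonyl group should withdraw some density, but the forecaster mistakenly thought they would also offer extended delocalisation of the adduct radical; in fact the alkene joins the ring meta to C2 and is only cross-conjugated with the radical. Polar matching between the radical and this position should keep the barrier low. The forecaster argued that dispersion attraction in this large substrate would offset part of the intrinsic cost. The forecaster concluded that a low barrier and a clearly exothermic step would mean an early transition state with a long C2-C4 distance.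

Now to the calculation. The origin of both energies and geometries is a neural network potential, OrbMol v2. The measure is gas-phase electronic energy, from the isolated molecules.

The addition comes out with a barrier of 3.2 kcal/mol. The blind forecast of 2.5 kcal/mol for the barrier ended up 0.7 kcal/mol too low. The energy balance of the step is a reaction energy of -22.7 kcal/mol between the separated, relaxed molecules of the two sides. The path began from one initial conformer.

Next come the two ring bonds at C2. For the bond to C3, the calculation finds a C3-C2 separation of 1.40 Å in the path's first minimum, then a C3-C2 distance of 1.43 Å at the saddle point and a C3-C2 distance of 1.51 Å at the end of the path. Its neighbour on the other side shows a C2-C6 distance of 1.37 Å at the reactant end of the path, then a C2-C6 distance of 1.40 Å at the saddle point and a C2-C6 distance of 1.49 Å at the path's end.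

For the new bond itself, the optimised structures have C2-C4 of length 1.54 Å at the product end and a C2-C4 distance of 2.22 Å in the transition structure. The forecast of 2.32 Å for C2-C4 lay 0.10 Å too long. The potential was fitted to ωB97M-V with def2-TZVPD. The energy of the separated reactants was raised by four tenths of a kcal/mol, to agree with DFT on related steps.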